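`O=c1o[cH:1][cH:3][cH:2][cH:7]1.C[C:9](C)=[CH:8]Cl`

The question: what does replacing the chlorine on C8 by a formyl group do to the barrier of this ring closure and to its transition state? The chloro member is drawn as `O=c1o[cH:1][cH:3][cH:2][cH:7]1.C[C:9](C)=[CH:8]Cl>>C[C:9]1(C)[C@H:7]2C(=O)O[C@H:1]([CH:3]=[CH:2]2)[C@@H:8]1Cl`. In the lactone ring `O=c1[cH:7][cH:2][cH:3][cH:1]o1`, C7 stands next to the carbonyl carbon and C1 is bonded to the ring oxygen. In the alkene `C[C:9](C)=[CH:8]Cl`, C9 bears two methyl groups and C8 bears the chlorine. The formyl member has `C[C:9](C)=[CH:8]C=O` as its alkene and differs in that one group. Two bonds form, C7-C9 and C1-C8. The group that changes stands on C8, an atom that gains a bond.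

The forecaster reasoned that the formyl group would conjugate with the alkene and pull its lowest empty orbital down. It reasoned that chlorine would lower that orbital only modestly. The forecaster thought the orbital match with the lactone ring would improve for the formyl member. The forecaster assumed that the two methyl groups on C9 would raise both barriers equally. The forecaster concluded that the formyl member would have the lower barrier, and it judged how wide the gap would be.

What follows is electronic energy at ωB97M-V/def2-TZVP on geometries from B3LYP-D3(BJ)/def2-SVP in the gas phase wherever nothing else is named, with each barrier counted from the separated molecules. The blind forecast that the formyl member would have the lower barrier holds: the barrier in electronic energy above the separated molecules at ωB97M-V/def2-TZVP//B3LYP-D3(BJ)/def2-SVP in the gas phase for the chloro member, 23.0 kcal/mol, is higher than that for the formyl member, 20.0 kcal/mol. Next, the width of the gap. The blind forecast of 3.0 kcal/mol for the gap by which the formyl member would lie below the other, both barriers taken in electronic energy above the separated molecules at ωB97M-V/def2-TZVP//B3LYP-D3(BJ)/def2-SVP in the gas phase, came out exactly right, which counts as a hit. In the calculation, the barrier in electronic energy above the separated molecules at ωB97M-V/def2-TZVP//B3LYP-D3(BJ)/def2-SVP in the gas phase of the chloro member lies 3.0 kcal/mol above that of the formyl member.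

Now the two transition states. By bond order is meant the Wiberg bond order in the IAO basis, by charge the IAO charge, at B3LYP-D3(BJ)/def2-SVP. The formyl member's transition state is s-cis. The group stands on C8. The next bond to ask about is C1-C8. C1-C8 at the transition state of the formyl member, 2.18 Å, is longer than that bond at the transition state of the chloro member, 2.08 Å. For the other new bond, C7-C9 at the transition state of the formyl member, 2.18 Å, is shorter than that bond at the transition state of the chloro member, 2.38 Å. Inside the chloro member, C1-C8 at the transition state of the chloro member, 2.08 Å, is shorter than C7-C9, 2.38 Å. Inside the formyl member, C7-C9 at the transition state of the formyl member, 2.18 Å, and C1-C8, 2.18 Å, are about the same, and C7-C9 and C1-C8 are about equally far along at the transition state of the formyl member. Placed along the path, the transition state of the chloro member is early, and the transition state of the formyl member is central.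

The atoms themselves come next. On the atom that carries the group, the charge on C8 at the transition state of the chloro member, -0.16 e, is more positive than that at the transition state of the formyl member, -0.21 e. On C9 the calculation shows 0.06 e on C9 at the transition state of the chloro member and 0.08 e on C9 at the transition state of the formyl member. At the ends of the new bonds on the lactone ring, the two members are about the same in the charge on C7 and the charge on C1, all at the transition state. As for where the step ends, the reaction energy in electronic energy between the separate, relaxed molecules of the two sides at ωB97M-V/def2-TZVP//B3LYP-D3(BJ)/def2-SVP in the gas phase for the chloro member, -28.0 kcal/mol, is lower than that for the formyl member, -25.9 kcal/mol.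

Does the C1-C8 distance at the transition state go along with the barrier here?

In this pair the lower barrier in electronic energy above the separated molecules at ωB97M-V/def2-TZVP//B3LYP-D3(BJ)/def2-SVP in the gas phase goes with the longer C1-C8 distance at the transition state.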